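`[Au+:2]<-1(<-[C:4](#[C:3]1c1cc(ccc1[NH2:5])-c1cn(-c2cc(c(OC)c(OC)c2)OC)nn1)C)<-[P:1](C)(c1ccccc1)C`

A: On both sides of the step the triazole keeps its trimethoxyphenyl group on nitrogen, the benzene ring keeps that triazole, and P1 stays on Au2. Here is the step: `[Au+:2]<-1(<-[C:4](#[C:3]1c1cc(ccc1[NH2:5])-c1cn(-c2cc(c(OC)c(OC)c2)OC)nn1)C)<-[P:1](C)(c1ccccc1)C>>[Au:2](<-[P:1](c1ccccc1)(C)C)[C:3]1c2c([NH2+:5][C:4]=1C)ccc(-c1cn(-c3cc(c(c(c3)OC)OC)OC)nn1)c2`

B: A neural network potential named OrbMol v2 supplied both energies and geometries.

A: What sits on the metal?

B: The ligands on Au2 at the start include dimethylphenylphosphine. Arrows mark atoms through which ligands lend electrons to the metal, and arrows from neighbouring carbons stand together for one side-on hold. Here C3 and C4 make that unit, the alkyne, with the benzene ring on C3 and a methyl group on C4. The whole is a singly charged cation, taken without a counterion.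

A: And which atoms move?

B: The step is the attack of an ortho heteroatom on an aryl alkyne bound to gold. The heteroatom is N5, an amino nitrogen on the ring carbon beside the one carrying C3, and para to the triazole. By the drawing, C4-N5 forms, and Au2-C4 breaks. The drawn end holds a five-membered ring of C3, C4, N5 and benzene carbons, with Au2 on C3, a methyl group on C4 and both hydrogens on N5.

A: How far has N5 come by the transition state?

B: At the saddle point C4-N5 is 2.34 Å, in the product form 1.52 Å.

A: And how far has Au2 left C4 behind?

B: Au2-C4 moves from 2.29 Å through 2.81 Å at the transition state to 3.11 Å.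

A: Where does Au2 settle instead?

B: Au2-C3 runs from 2.32 Å in the reactant form to 2.11 Å at the saddle point and to 2.07 Å in the product form. The angle Au2-C3-C4 passes from 73° through 111° at the saddle point to 131°.

A: What becomes of the triple bond between C3 and C4?

B: In the reactant form C3-C4 is 1.23 Å, at the saddle point 1.26 Å, in the product form 1.33 Å.

A: How does the angle at Au2 behave along the way?

B: At the saddle point the angle P1-Au2-C3 is 173°, in the product form 174°.

A: And the energies?

B: OrbMol v2 imitates ωB97M-V/def2-TZVPD, and a small network trained at this level on like steps corrected its electronic energies. The electronic energies hold no zero-point energy. The zero is the starting form, in gas-phase electronic energy. The path crosses a saddle point 14.3 kcal/mol above the start. The path began from one starting conformer.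

A: Where does the step end?

B: The step ends 5.9 kcal/mol below its start.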